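The analysis of this step begins with the frontier orbital energies of the two reacting molecules in `F[C:7]F.CC(C)(C)OC(=O)[C:8](C)=[CH2:9]>>CC(C)(C)OC(=O)[C@:8]1(C)[C:7](F)(F)[CH2:9]1`. Of these, partner A is `F[C:7]F`, which bears C7, and partner B is `[CH2:9]=[C:8](C)C(=O)OC(C)(C)C`, which bears C8 and C9. The step drawn here, read from left to right, is an addition of a singlet carbene to an alkene (cyclopropanation). For partner A the calculation places the HOMO of partner A at -8.2 eV at B3LYP-D3(BJ)/def2-SVP and the LUMO of partner A at -2.4 eV at B3LYP-D3(BJ)/def2-SVP. Partner B has the HOMO of partner B at -7.3 eV at B3LYP-D3(BJ)/def2-SVP and the LUMO of partner B at -1.2 eV at B3LYP-D3(BJ)/def2-SVP. Two pairings of a filled with an empty orbital are open across the two molecules: which one has the narrower gap? The gap from the HOMO of partner B to the LUMO of partner A at B3LYP-D3(BJ)/def2-SVP, 4.9 eV, is smaller than the gap from the HOMO of partner A to the LUMO of partner B at B3LYP-D3(BJ)/def2-SVP, 7.1 eV.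

The structures then show what has to change. C7 carries two fluorine atoms and is bonded to nothing else. C9 is a methylene end, doubly bonded to C8, and C8 bears a methyl group and the tert-butyl ester group. The new bonds C7-C9 and C7-C8 form in the same step, and C9-C8 drops to a single bond. The product holds a three-membered ring, with the two fluorine atoms on one ring carbon and the methyl and ester groups on another. Several questions are now open. The two ends of the double bond carry different groups: do the two new bonds have the same length at the transition state? How much of each has formed there? In which direction does charge pass between the partners, and what does it cost to bend each partner into shape? How high is the barrier, and where does the step end?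

Geometry comes next. In the optimised structure, C7-C9 at the transition state, 2.04 Å, is shorter than C7-C8, 2.61 Å. The path continues to C7-C9 measuring 1.47 Å at the product end of the path and C7-C8 measuring 1.51 Å. The motion across the saddle point appears as a single imaginary frequency of 310i cm-1, and of the stretching of the two forming bonds in the imaginary mode, C7-C9 makes up 75%. To turn distances into degrees of bonding, note that the charges are IAO charges and the bond orders are of Wiberg's kind, in the IAO basis, at B3LYP-D3(BJ)/def2-SVP. The transition state has a bond order of 0.41 for C7-C9 at the transition state, a bond order of 0.27 for C7-C8 and a bond order of 1.50 for C9-C8. On the way to the product bonds, C7-C9 has covered 40% of the way to its product bond order, and C7-C8 has covered 29% of the way to its product bond order. Where does this place the structure on the path? The two forming bonds have made 34% of their change in bond order on average, and this is an early transition state. The path has a single stage, with a synchronicity of 0.84 at the transition state. Charge passes between the partners as well: partner B has given up 0.10 e of charge at the transition state, and partner A has taken up 0.10 e of charge at the transition state.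

The energies remain. The level here is ωB97X-D/def2-SVP//B3LYP-D3(BJ)/def2-SVP in the gas phase and the kind of energy electronic energy, save where another is named; a barrier is measured from the separated molecules. What does the bending of each partner cost? The electronic distortion energy of partner B at B3LYP-D3(BJ)/def2-SVP in the gas phase, 4.2 kcal/mol, is larger than that of partner A, 0.7 kcal/mol. On the other side of the ledger stands an electronic interaction energy of -6.6 kcal/mol between the two distorted partners at the transition state at B3LYP-D3(BJ)/def2-SVP in the gas phase. For the height of the step, the calculation gives a barrier of 3.1 kcal/mol in electronic energy above the separated molecules at ωB97X-D/def2-SVP//B3LYP-D3(BJ)/def2-SVP in the gas phase. The step ends with a -59.2 kcal/mol reaction energy in electronic energy between the separate, relaxed molecules of the two sides at ωB97X-D/def2-SVP//B3LYP-D3(BJ)/def2-SVP in the gas phase.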